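Student: How high is the barrier for moving the methyl group in `CC(N)=C=C(C)N` from one carbon to its neighbour, and what does the saddle point look like?

Tutor: Let us begin with somebody who saw only the drawn structures. The forecaster thought at once of a shift of a methyl group from one carbon to the next one along a chain of cumulated double bonds. Written with labels, the step is `CC(N)=[C:8]=[C:9]([NH2:2])[CH3:6]>>C/C(N)=[C:8](\[C-:9]=[NH2+:2])[CH3:6]`. The methyl carbon C6 sits on C9 in the reactant, next to the amino nitrogen N2. In the product C6 sits on C8, the middle carbon of the cumulated unit. The bond C6-C9 breaks and the bond C6-C8 forms. C9 then carries only the nitrogen N2 and its link to C8, and it is drawn with a negative formal charge beside a positive nitrogen.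

The forecaster pictured this product as a divalent carbon next to an amino group. It reasoned that climbing from two intact double bonds to such a species should cost a great deal of energy. The forecaster argued that the barrier would consist mainly of that cost, with a further hump on top. The forecaster thought that the lone pair of the nitrogen would tame the divalent carbon, and it reasoned that this should bring the barrier down from what a carbon with alkyl groups alone would demand. The forecaster concluded that a step so costly should have a late transition state. It expected the methyl group to bridge C8 and C9 in a three-membered arrangement, with the new bond already well along. The old bond was expected to be the more stretched of the two.

Now to the optimised saddle point, geometry before energy. C6, C8 and C9 form a three-membered ring there, and N2 stands outside it. For the forming bond the structure has a C6-C8 distance of 1.89 Å at the transition state, on the way to a C6-C8 distance of 1.52 Å at the product end of the path. The blind forecast of 1.80 Å for C6-C8 at the transition state is 0.09 Å shorter than the calculated value and counts as a hit. The breaking bond starts from a C6-C9 distance of 1.51 Å at the reactant end of the path and reaches a C6-C9 distance of 1.84 Å at the transition state. On this second length, the forecast of 1.95 Å for C6-C9 is 0.11 Å longer than the calculated value and counts as a hit.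

How far have the two bonds come? A word on the measures: charges are IAO charges and bond orders are Wiberg bond orders in the IAO basis, at B3LYP-D3(BJ)/def2-SVP. By that count C6-C8 stands at 48% of its change in bond order at the transition state, and C6-C9 stands at 50% of its change in bond order. The calculation also assigns a synchronicity of 0.98 at the transition state. As for the place of the saddle point on the path, the blind forecast that the transition state would be late does not hold: the transition state is central.

The energy remains. Its convention comes beforehand: the level is M06-2X/def2-TZVP//B3LYP-D3(BJ)/def2-SVP in the gas phase and the energies are given in electronic energy, unless something else is named; a barrier is counted from the minimum at the reactant end of the path. Between the two minima lies an 11.7 kcal/mol reaction energy in electronic energy between the minima at the two ends of the path at M06-2X/def2-TZVP//B3LYP-D3(BJ)/def2-SVP in the gas phase. The climb to the saddle point comes out as a 70.4 kcal/mol barrier in electronic energy above the minimum at the reactant end of the path at M06-2X/def2-TZVP//B3LYP-D3(BJ)/def2-SVP in the gas phase. At this level, the forecast that the barrier would consist mainly of the reaction energy does not hold. The blind forecast of 55.0 kcal/mol for the barrier in electronic energy above the minimum at the reactant end of the path at M06-2X/def2-TZVP//B3LYP-D3(BJ)/def2-SVP in the gas phase lies 15.4 kcal/mol under the calculated value.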